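How much does the barrier of this step depend on the kind of calculation, and what do I allow for on a next step of its class?

Let us begin with the groups on the reacting atoms, in the reaction as drawn: `C[C:3](N)=[O:6].[H]/N=[CH:4]/[NH:9]O>>[H]/N=[CH:4]/[O:6][C:3](C)(N)[NH:9]O`.

By its class are meant the steps of two public data sets, computed anew, that share its pattern of bonds formed, broken and changed in order between the same elements.

The molecule on the left is acetamide. Its carbonyl carbon, C3, carries a methyl group and an amino group beside its double bond to O6, and O6 is bonded to nothing else. The partner is a formamidine with a hydroxy group on one nitrogen. Its central carbon, C4, carries one hydrogen and a double bond to an imine nitrogen, which bears a hydrogen of its own. C4 is also joined by a single bond to N9, and N9 carries one hydrogen and the hydroxy group.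

Now take the four labelled atoms in turn. N9 changes its carbon partner: C3-N9 forms and N9-C4 breaks. O6 gains a bond to the other molecule: O6-C4 forms, and C3-O6 drops to a single bond. Two bonds form and one breaks in the same step, and no hydrogen changes its atom. At the saddle point, C3, O6, C4 and N9 make up a ring of four atoms.

What is new in the product is the oxygen link, with O6 joining C3 to C4. C3 now bears four single bonds, to the methyl group, the amino group, O6 and N9. C4 keeps its hydrogen and its imine double bond, and holds O6 where N9 stood.

Barriers from the separated molecules, in electronic energy, in the gas phase, on geometries optimised at B3LYP-D3(BJ)/def2-SVP.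

Between B3LYP/def2-SVP and B3LYP-D3(BJ)/def2-SVP this step's barrier moves by -5.8 kcal/mol: from 59.6 kcal/mol to 53.8 kcal/mol.

In its class, 121 steps computed alike, the same change comes to -5.4 kcal/mol in the median and to between -7.3 kcal/mol and -4.1 kcal/mol in eight of ten: this step lies inside that span.

In eight of ten or more of these steps the class's median, added to the barrier at B3LYP/def2-SVP, gave the barrier at B3LYP-D3(BJ)/def2-SVP to within 1.9 kcal/mol: on a next step of the class computed alike allow for that much.

On this step itself 59.6 kcal/mol with the median added gives 54.2 kcal/mol, 0.4 kcal/mol from the 53.8 kcal/mol at B3LYP-D3(BJ)/def2-SVP: within that allowance; taken as it is, the barrier at B3LYP/def2-SVP misses that at B3LYP-D3(BJ)/def2-SVP by 5.8 kcal/mol; this step is one of the 121 steps counted.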